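Student: In this fragmentation of an alcohol, where along the path do the bonds let go, and how high is the climb?

Let us begin with what the drawing shows. The reactant is `CCC(O)CC`, written with labels as `CC[CH:1]([OH:8])[CH2:9][CH3:5]`. C1 is the carbinol carbon. It carries the hydroxyl group, made of O8 and H8, and an ethyl group on either side. One of these ethyl groups stays as it is. The other one takes part: its methylene carbon C9 is bonded to C1, and its terminal carbon C5 carries H5. The products are the aldehyde `CCC=O`, the alkene `C=C` and dihydrogen `[H][H]`.

Now the bookkeeping. Three bonds break, namely C5-H5, C1-C9 and O8-H8. One bond forms, H8-H5. C9-C5 rises to a double bond, and C1-O8 rises to a double bond as well. The reacting atoms C1, O8, H8, H5, C5 and C9 form a ring of six atoms at the transition state.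

What would one expect from the structures alone? A forecaster who saw no number reasoned that a protic hydrogen on oxygen and a weakly hydridic hydrogen on a saturated carbon should pair only at great cost. It reasoned that three strong single bonds would have to loosen at once with scant help from the developing double bonds, so the barrier should be very high. On the hydrogen events, the forecaster argued that H8 could approach H5 only as it leaves O8, so that the O8-H8 break and the H8-H5 formation should advance together. The forecaster pictured the cleavage of C1-C9 coming afterwards, so that the path should run in two stages over one transition state. The forecaster judged that the transition state should be central.

Two conventions are needed for walking the path. For the energies, the level is B3LYP-D3(BJ)/def2-SVP in the gas phase and the energies are given in electronic energy, unless something else is named; a barrier is counted from the minimum at the reactant end of the path. For the bonds, by bond order is meant the Wiberg bond order in the IAO basis.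

Look at the four changing single bonds near the reactant end, and at how far apart the two hydrogens stand there: 3% into the stretch of the path in which the bonds change, the electronic energy at B3LYP-D3(BJ)/def2-SVP in the gas phase stands at 32.0 kcal/mol above the minimum at the reactant end of the path; H8-H5 is 1.52 Å long (bond order 0.03), C5-H5 is 1.10 Å long (0.93), C1-C9 is 1.98 Å long (0.88), O8-H8 is 0.99 Å long (0.84).

Next comes the top of the path. There the calculation finds an 81.8 kcal/mol barrier in electronic energy above the minimum at the reactant end of the path at B3LYP-D3(BJ)/def2-SVP in the gas phase. On the same geometries the second method gives a 90.3 kcal/mol barrier in electronic energy above the minimum at the reactant end of the path at ωB97M-V/def2-TZVP//B3LYP-D3(BJ)/def2-SVP in the gas phase. As to the height, the blind forecast of 70.0 kcal/mol for the barrier in electronic energy above the minimum at the reactant end of the path at B3LYP-D3(BJ)/def2-SVP in the gas phase was 11.8 kcal/mol too low.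

Where does this top lie among the bond changes? The blind forecast that the transition state would be central does not hold: judged by how far the bond changes have come, the transition state is late.

Now compare the two bonds that release the hydrogens, one from carbon and one from oxygen. In the calculation, along the path C5-H5 and O8-H8 change together. For the pair made of the oxygen-hydrogen break and the new hydrogen-hydrogen bond, the blind forecast that the two bonds would change together along the path is left without a verdict here.

The number of stages is the next question. The forecast that the path would run in two stages does not hold: the path runs in one stage.

Finally, go to the product end and look at the same four bonds again, above all at the separation of the two hydrogens and at the gap between C1 and C9: 99% into the stretch of the path in which the bonds change, the electronic energy at B3LYP-D3(BJ)/def2-SVP in the gas phase stands at 65.7 kcal/mol above the minimum at the reactant end of the path; H8-H5 is 0.76 Å long (bond order 0.93), C5-H5 is 2.21 Å long (0.02), C1-C9 is 2.44 Å long (0.07), O8-H8 is 1.84 Å long (0.05).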